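`CC(C)(C)O[C@H:9]([CH:8]=[CH2:4])[O:6][C:7]#[N:2]`

Start with the ring: at the transition state the reacting atoms form a ring of six atoms, and going round it gives N2, C7, O6, C9, C8, C4 and back to N2. The reaction as drawn is `CC(C)(C)O[C@H:9]([CH:8]=[CH2:4])[O:6][C:7]#[N:2]>>CC(C)(C)O/[CH:9]=[CH:8]/[CH2:4][N:2]=[C:7]=[O:6]`.

Read the left side. C9 is a carbon with one hydrogen and three other substituents: a tert-butoxy group, a vinyl group made of C8 and C4, and O6, the oxygen of the cyanate group. O6 is single-bonded to C7, and C7 is triple-bonded to N2. So O6, C7 and N2 form one three-atom unit, and C9, C8 and C4 form another, and O6-C9 is the one link between them.

Now the right side. N2 is bonded to C4, a methylene end, and C7 is double-bonded to both N2 and O6, which makes an isocyanate group. C9 and C8 share a double bond. C9 is a stereocentre on the left and a plain alkene carbon on the right.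

Both three-atom units survive, then, and the link between them has moved from one end of each to the other end. One bond forms, N2-C4, and one breaks, O6-C9. The other four changes are in bond order. C7-O6 rises to a double bond, and C9-C8 rises to a double bond. C8-C4 drops to a single bond, and N2-C7 drops to a double bond. Three curved arrows are enough to draw all this, running the same way round the six atoms. No hydrogen changes its carbon, and both sides are neutral, with no formal charge on any atom as drawn.

How high is the saddle point between these two structures?

Each number in a solvent rests on single points at the gas-phase geometries, in electronic energy at B3LYP-D3(BJ)/def2-SVP, and is set against the gas phase; the barrier is counted from the minimum at the reactant end of the path; up to 0.5 kcal/mol counts as about the same. The calculation finds a barrier of 5.1 kcal/mol in the gas phase. With the conductor-like model, acetonitrile lowers the barrier by 4.5 kcal/mol; toluene lowers it by 2.3 kcal/mol. With SMD, acetonitrile lowers the barrier by 5.0 kcal/mol; toluene lowers it by 2.4 kcal/mol. Which of the two continuum models is used, the conductor-like one or SMD, moves the barrier by no more than 0.5 kcal/mol for either solvent. C9 keeps its tert-butoxy group through the step. By charge is meant the IAO charge. The labelled atoms are N2, C4, O6, C7, C8 and C9 as drawn, the six that carry the changing bonds: N2-C4 forms, O6-C9 breaks, C7-O6 and C9-C8 rise to double bonds, C8-C4 drops to a single bond and N2-C7 drops to a double bond. The labelled atoms bear 0.17 e more charge, whatever its sign, at the transition state than at the reactant end of the path. Of every 100 steps computed alike whose labelled atoms bear over 0.10 e more charge, signs aside, at the transition state, acetonitrile in the conductor-like model lowers the barrier in 64, leaves it about the same in 20 and raises it in 16: this step is one of the 64 with the lower barrier; in SMD acetonitrile lowers this step's barrier.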